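`C[SiH:6](C)[C:4](c1ccncc1)=[O:9]`

The exam question: as the group on C4 is varied in the move of silicon from carbon to oxygen, how high is the barrier, and which other quantity changes from member to member along with it?

The one position that varies is the group on C4, and four groups are tried there: 4-pyridyl, 4-(methoxycarbonyl)phenyl, 4-chlorophenyl and 1,3-dioxolan-2-yl. The 4-pyridyl member, with labels on its reacting atoms, is drawn as `C[SiH:6](C)[C:4](c1ccncc1)=[O:9]>>C[SiH:6](C)[O:9][C:4]c1ccncc1`. On the left of the arrow, C4 has three neighbours: Si6 by a single bond, O9 by a double bond, and the varied group by a single bond. Si6 carries two methyl groups and one hydrogen, and it keeps all three on the right of the arrow. Reading across the arrow, Si6-O9 forms and Si6-C4 breaks. C4-O9 drops to a single bond. C4 ends with two bonds as drawn, one to O9 and one to the varied group. The varied group keeps all its own bonds. This change is common to all four members, and the labels Si6, C4 and O9 mean the same atoms in each.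

What differs sits directly on the reacting carbon. Three of the reactants carry a six-membered ring on C4, and the fourth carries a five-membered ring. In `C[SiH:6](C)[C:4](=[O:9])c1ccncc1` the six-membered ring holds one nitrogen, placed opposite the ring carbon that is bonded to C4. In `COC(=O)c1ccc([C:4](=[O:9])[SiH:6](C)C)cc1` the ring is all carbon, and the position opposite that ring carbon bears the methoxycarbonyl group. In `C[SiH:6](C)[C:4](=[O:9])c1ccc(Cl)cc1` the ring is again all carbon, and the same position bears a chlorine. In `C[SiH:6](C)[C:4](=[O:9])C1OCCO1` the ring has two oxygens and three carbons and shows no double bond as drawn. C4 is bonded there to the ring carbon that stands between the two oxygens, and that carbon also bears a hydrogen. The two ring oxygens therefore stand two bonds from C4.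

By what is bonded to C4, the members fall into two groups: a ring carbon inside a ring of double bonds in three of them, and a ring carbon bearing two oxygens in the fourth. Within the first group, the 4-pyridyl member has its difference inside the ring, and the other two have theirs on the ring.

How high is the barrier in each, and do members that look alike as drawn stand close together? For the energies that answer this, the level is ωB97M-V/def2-TZVP//B3LYP-D3(BJ)/def2-SVP in the gas phase and the energies are given in electronic energy, unless something else is named; a barrier is counted from the reactant at its lowest located minimum. Taking the nitrogen-bearing ring and the ring with the methoxycarbonyl group as the first pair, the barrier in electronic energy above the reactant at its lowest located minimum at ωB97M-V/def2-TZVP//B3LYP-D3(BJ)/def2-SVP in the gas phase for the 4-pyridyl member, 30.4 kcal/mol, and that for the 4-(methoxycarbonyl)phenyl member, 29.6 kcal/mol, are about the same. The second pair sets the chlorine-bearing ring beside the five-membered ring, and there the barrier in electronic energy above the reactant at its lowest located minimum at ωB97M-V/def2-TZVP//B3LYP-D3(BJ)/def2-SVP in the gas phase for the 1,3-dioxolan-2-yl member, 33.2 kcal/mol, is higher than that for the 4-chlorophenyl member, 29.0 kcal/mol. All four members lie within a range of 4.2 kcal/mol between the lowest and the highest value of the barrier in electronic energy above the reactant at its lowest located minimum at ωB97M-V/def2-TZVP//B3LYP-D3(BJ)/def2-SVP in the gas phase in the series.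

Does the reaction energy change from member to member along with the barrier? In rising order of the reaction energy in electronic energy between the separate, relaxed molecules of the two sides at ωB97M-V/def2-TZVP//B3LYP-D3(BJ)/def2-SVP in the gas phase: the 4-chlorophenyl member, 23.7 kcal/mol, and the 4-(methoxycarbonyl)phenyl member, 24.3 kcal/mol, and the 4-pyridyl member, 24.7 kcal/mol, about the same; the 1,3-dioxolan-2-yl member, 26.7 kcal/mol.

The next questions concern the structure at the saddle point. For what comes now, the bond orders are of Wiberg's kind, in the IAO basis, at B3LYP-D3(BJ)/def2-SVP. Where on the path does the saddle point lie? The transition state is central in all four members. How far have the two bonds come on average? The two forming and breaking bonds have made 52% of their change in bond order on average at the transition state of the 4-pyridyl member, and the two forming and breaking bonds have made 53% of their change in bond order on average at the transition state of the 4-(methoxycarbonyl)phenyl member. For the remaining two, the two forming and breaking bonds have made 52% of their change in bond order on average at the transition state of the 4-chlorophenyl member, and the two forming and breaking bonds have made 52% of their change in bond order on average at the transition state of the 1,3-dioxolan-2-yl member.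

Does the group on C4 shift the balance between the bond that forms and the bond that breaks? Si6-O9 has made 60% of its change in bond order at the transition state of the 4-chlorophenyl member, and Si6-C4 has made 45% of its change in bond order. In the relation of the two, at the transition state of the 4-chlorophenyl member, Si6-C4 is less advanced than Si6-O9. Si6-O9 has made 60% of its change in bond order at the transition state of the 4-(methoxycarbonyl)phenyl member, and Si6-C4 has made 45% of its change in bond order. Here too, at the transition state of the 4-(methoxycarbonyl)phenyl member, Si6-C4 is less advanced than Si6-O9. The 4-pyridyl member comes next on the same measure: Si6-O9 has made 59% of its change in bond order at the transition state of the 4-pyridyl member, and Si6-C4 has made 45% of its change in bond order. The member with the five-membered ring stands beside it: Si6-O9 has made 59% of its change in bond order at the transition state of the 1,3-dioxolan-2-yl member, and Si6-C4 has made 45% of its change in bond order.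

How evenly do the two bonds change in each member? The calculation finds a synchronicity of 0.86 at the transition state of the 4-pyridyl member and a synchronicity of 0.86 at the transition state of the 4-(methoxycarbonyl)phenyl member. The other two members come with a synchronicity of 0.85 at the transition state of the 4-chlorophenyl member and a synchronicity of 0.86 at the transition state of the 1,3-dioxolan-2-yl member.

What length does the breaking bond reach at the saddle point, and does it differ between the two groups of members? The optimised structures have Si6-C4 at 2.06 Å at the transition state of the 4-pyridyl member and Si6-C4 at 2.05 Å at the transition state of the 4-(methoxycarbonyl)phenyl member. The remaining two have Si6-C4 at 2.05 Å at the transition state of the 4-chlorophenyl member and Si6-C4 at 2.06 Å at the transition state of the 1,3-dioxolan-2-yl member.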